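`CC(=O)/[CH:7]=[N+:3](/C)[O-:8].CN(C)[C:9]#[C:2]C`

Notes to self on this one step, kept in order so I can rerun it in my head.

Start with what sits where. In one partner, C7 carries one hydrogen and an acetyl group and is double-bonded to N3. N3 carries a methyl group and the formal positive charge, and its other neighbour, O8, carries the formal negative charge. In the other partner, C9 and C2 are joined by a triple bond; C9 carries a dimethylamino group and C2 carries a methyl group.

The whole step as drawn: `CC(=O)/[CH:7]=[N+:3](/C)[O-:8].CN(C)[C:9]#[C:2]C>>CC(=O)[C@H:7]1[N:3](C)[O:8][C:2](C)=[C:9]1N(C)C`.

As drawn, from left to right, this step is a 1,3-dipolar cycloaddition of a nitrone to an alkyne.

Reading the drawing, two bonds form, C7-C9 and O8-C2. The carbon with the dimethylamino group ends up bonded to the carbon with the acetyl group, and the carbon with the methyl group ends up bonded to oxygen. C7-N3 drops to a single bond. C9-C2 is triple on the left and double on the right. The drawn product holds a five-membered ring, in which O8 stands between N3 and C2 and C9-C2 is the ring double bond. The acetyl carbonyl is drawn alike on both sides.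

Now the path. Unless the sentence names something else, read every energy as electronic energy at B3LYP-D3(BJ)/def2-SVP in the gas phase and every barrier as measured from the complex of the two partners. Bond orders are Wiberg bond orders in the IAO basis.

The two gaps to watch are C7-C9 and O8-C2. 25% into the stretch of the path in which the bonds change, the electronic energy at B3LYP-D3(BJ)/def2-SVP in the gas phase stands at 17.2 kcal/mol above the complex of the two partners; C7-C9 is 2.50 Å long (bond order 0.13), O8-C2 is 2.23 Å long (0.17).

Where does the transition state lie? The transition state is reached at 42% of the stretch of the path in which the bonds change.

How high is it? The climb comes out as a 19.9 kcal/mol barrier in electronic energy above the complex of the two partners at B3LYP-D3(BJ)/def2-SVP in the gas phase. Right beside it stands a 21.9 kcal/mol barrier in electronic energy above the complex of the two partners at ωB97M-V/def2-TZVP//B3LYP-D3(BJ)/def2-SVP in the gas phase.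

How far have the bond changes come there? Judged by how far the bond changes have come at the transition state, 31% on average (under 40% early, over 60% late), the transition state is early; the per cent of the stretch says where it lies on the way, which is another measure. Along the path the bonds change in one stage. At the transition state the reacting atoms form a ring of five atoms, and the shape is s-trans: the oxygen of the carbonyl group on C7 lies on the side of its bond to C7 away from the double bond C7-N3.

Back to the same two pairs of atoms, C7 with C9 and O8 with C2. 75% into the stretch of the path in which the bonds change, the electronic energy at B3LYP-D3(BJ)/def2-SVP in the gas phase stands at 0.7 kcal/mol above the complex of the two partners; C7-C9 is 1.90 Å long (bond order 0.70), O8-C2 is 1.65 Å long (0.79).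

At 75% of that stretch the path is not yet at its end: the energy there lies 37.6 kcal/mol above the minimum at the product end of the path. The step comes out at a -36.9 kcal/mol reaction energy in electronic energy between the minima at the two ends of the path at B3LYP-D3(BJ)/def2-SVP in the gas phase.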